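`C1CC1[C:8]([CH:2]=[CH2:1])=[CH2:4].O=C/[CH:6]=[CH:3]/Cl`

I start with the ring in which the bonds change. At the saddle point the reacting atoms form a ring of six: C1, C2, C8, C4, C3, C6. I check that against the structures.

The diene is `C1CC1[C:8]([CH:2]=[CH2:1])=[CH2:4]`. It carries a cyclopropyl group on C8. Its ends are C1 and C4. The other molecule is `O=C/[CH:6]=[CH:3]/Cl`. C6 bears the aldehyde group, C3 bears the chlorine. The product is `O=C[C@@H:6]1[CH2:1][CH:2]=[C:8](C2CC2)[CH2:4][C@H:3]1Cl`.

Now the bonds. C1-C6 forms. C4-C3 forms. That makes two new bonds. C1-C2 drops to a single bond. C8-C4 drops to a single bond. C6-C3 drops to a single bond. C2-C8 rises to a double bond. The cyclopropyl group stays on C8 and keeps its own small ring untouched. In the product a cyclohexene is drawn, with aldehyde and chlorine on neighbouring carbons.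

The shape of the transition state is exo, with the diene s-cis.

The saddle point and the minima on both sides were optimised at B3LYP-D3(BJ)/def2-SVP in the gas phase. Every other level is a single point on those structures. One convention, then I go on: unless something else is named, an energy here is an electronic energy at B3LYP-D3(BJ)/def2-SVP in the gas phase, and a barrier is counted from the separated molecules.

What is open? How high is the barrier at the geometry's own level? What does each other level give for the same saddle point? By how much does each differ from the geometry's own level?

The barriers come next, and with the saddle point and the minima on both sides kept as optimised at B3LYP-D3(BJ)/def2-SVP, the barrier in electronic energy above the separated molecules in the gas phase comes to 8.7 kcal/mol at B3LYP-D3(BJ)/def2-SVP, 18.9 kcal/mol at B3LYP/6-31G(d), 8.5 kcal/mol at B3LYP-D3(BJ)/6-31G(d), 13.2 kcal/mol at B3LYP-D3(BJ)/def2-TZVP, 13.6 kcal/mol at ωB97X-D/def2-SVP and 17.8 kcal/mol at ωB97X-D/def2-TZVP.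

Now the shifts, level by level, in the same order. I take the level without the dispersion term: in electronic energy in the gas phase, the change from B3LYP-D3(BJ)/def2-SVP to B3LYP/6-31G(d)//B3LYP-D3(BJ)/def2-SVP raises the barrier, counted from the separated molecules, by 10.2 kcal/mol. Next, with the dispersion term back, in electronic energy in the gas phase, the change from B3LYP-D3(BJ)/def2-SVP to B3LYP-D3(BJ)/6-31G(d)//B3LYP-D3(BJ)/def2-SVP moves the barrier, counted from the separated molecules, by 0.2 kcal/mol, which counts as about the same. For the triple-zeta basis set, in electronic energy in the gas phase, the change from B3LYP-D3(BJ)/def2-SVP to B3LYP-D3(BJ)/def2-TZVP//B3LYP-D3(BJ)/def2-SVP raises the barrier, counted from the separated molecules, by 4.5 kcal/mol. Then the other functional, where in electronic energy in the gas phase, the change from B3LYP-D3(BJ)/def2-SVP to ωB97X-D/def2-SVP//B3LYP-D3(BJ)/def2-SVP raises the barrier, counted from the separated molecules, by 4.9 kcal/mol. One level is left, and in electronic energy in the gas phase, the change from B3LYP-D3(BJ)/def2-SVP to ωB97X-D/def2-TZVP//B3LYP-D3(BJ)/def2-SVP raises the barrier, counted from the separated molecules, by 9.1 kcal/mol.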